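`C[C:6]1(C)[C:4](=O)[O:8][C@@H:2]1c1ccoc1`

Which bonds have to be made and broken among C2, C4, C6 and O8 in `C[C:6]1(C)[C:4](=O)[O:8][C@@H:2]1c1ccoc1>>C[C:6](C)=[CH:2]c1ccoc1.O=[C:4]=[O:8]`?

As drawn, from left to right, this step is a loss of carbon dioxide from a beta-lactone ([2+2] cycloreversion to an alkene).

Two bonds break, C6-C4 and C2-O8, and no new bond forms between atoms that are unconnected in the reactant. The other two bonds keep their atoms: C6-C2 rises to a double bond, and O8-C4 rises to a double bond.

To see how these four bonds relate, look at the reactant, `C[C:6]1(C)[C:4](=O)[O:8][C@@H:2]1c1ccoc1`. It is a cyclic ester with a four-membered ring. Going round that ring you meet C2, O8, C4 and C6, and then C2 again. The four bonds that change are therefore the four bonds of the ring. The two that break lie opposite each other, and so do the two that gain order.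

Now take the atoms one at a time. C4 is the carbonyl carbon of the ester, with a double bond to an oxygen outside the ring. O8 is the ester oxygen, bonded to C4 and C2. C6 is a quaternary carbon: it carries two methyl groups and no hydrogen. C2 carries one hydrogen and a furan ring, bound through a furan carbon that is not next to the furan oxygen, and it is the stereocentre of the reactant.

The products are `C[C:6](C)=[CH:2]c1ccoc1`, an alkene in which C2 bears the furan ring and its hydrogen and C6 bears the two methyl groups, and `O=[C:4]=[O:8]`, in which C4 holds both oxygens. The stereocentre at C2 is gone in the alkene.

B3LYP-D3(BJ)/def2-SVP, gas phase, for energies, geometries and harmonic frequencies alike; in this class one molecule passes through the saddle point, and both barriers count from the reactant at its lowest located minimum.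

Zero-point energy is what a molecule's vibrations keep at absolute zero; a barrier takes in its change from starting point to saddle point.

In electronic energy 32.6 kcal/mol, with zero-point energy 30.5 kcal/mol: this reaction's correction comes to -2.1 kcal/mol.

Over 170 counted reactions of the class: a median of -2.4 kcal/mol, -2.8 kcal/mol to -2.0 kcal/mol for four in five.

Among these reactions a correction of -2.4 kcal/mol brought the electronic barrier to the one with zero-point energy, within a margin of 0.4 kcal/mol, in at least four cases in five.

32.6 kcal/mol less 2.4 kcal/mol leaves 30.2 kcal/mol; computed: 30.5 kcal/mol; the gap, 0.3 kcal/mol, lies inside the margin.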